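`c1ccc(C/[CH:6]=[CH:2]/[CH2:5][SiH3:8])cc1>>c1ccc(C[C@@H:6]([SiH3:8])[CH:2]=[CH2:5])cc1`

`FC(F)(F)c1ccc(/[CH:6]=[CH:2]/[CH2:5][SiH3:8])cc1>>FC(F)(F)c1ccc([C@@H:6]([CH:2]=[CH2:5])[SiH3:8])cc1`

The two reactions drawn here belong to one class: read from left to right, each is a 1,3-silyl shift of an allylsilane.

The single change between the two structures is the group on C6, and C6 is itself a reacting atom, one that gains a bond. In the benzyl member that group is a methylene carbon joined to C6 and to an unsubstituted phenyl ring. In the 4-(trifluoromethyl)phenyl member a benzene ring is bonded to C6 directly, and the trifluoromethyl group stands para to that bond, on the opposite side of the ring. The rest of each reactant is the same: C6 is double-bonded to C2, C2 is bonded to the methylene carbon C5, and C5 carries the silyl group through Si8. In both reactions Si8-C6 forms and Si8-C5 breaks. C2-C6 drops to a single bond, and C5-C2 rises to a double bond. Each product has the silyl group on C6, a stereocentre as drawn, which also holds a hydrogen, its benzyl or 4-(trifluoromethyl)phenyl group, and a vinyl group built from C2 and C5, with C5 as the terminal methylene.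

All barriers here are electronic energies in the gas phase; the energies at both levels rest on the geometries optimised at B3LYP-D3(BJ)/def2-SVP; two barriers that lie 1.0 kcal/mol or less apart count as too close to call; either member's barrier starts from the reactant at its lowest located minimum.

For the benzyl member the barrier at B3LYP-D3(BJ)/def2-SVP is 50.2 kcal/mol, for the 4-(trifluoromethyl)phenyl member it is 47.5 kcal/mol, a gap of 2.7 kcal/mol with the 4-(trifluoromethyl)phenyl member as the lower.

At B3LYP-D3(BJ)/def2-TZVP the calculation gives 49.0 kcal/mol for the benzyl member and 46.2 kcal/mol for the 4-(trifluoromethyl)phenyl member: the 4-(trifluoromethyl)phenyl member has the lower barrier, by 2.8 kcal/mol.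

The change from B3LYP-D3(BJ)/def2-SVP to B3LYP-D3(BJ)/def2-TZVP moves the benzyl member's barrier by -1.2 kcal/mol and the 4-(trifluoromethyl)phenyl member's by -1.3 kcal/mol; taken as the 4-(trifluoromethyl)phenyl member's barrier less the benzyl member's, the gap is -2.7 kcal/mol at B3LYP-D3(BJ)/def2-SVP and -2.8 kcal/mol at B3LYP-D3(BJ)/def2-TZVP, a move of 0.1 kcal/mol.

Across 245 counted pairs of 186 reactions in this class, the same change of level moves a barrier by 1.3 kcal/mol in the median and a pair's gap by 0.1 kcal/mol, sizes without sign; eight of ten gaps move by 0.4 kcal/mol or less; the order that is called at B3LYP-D3(BJ)/def2-SVP, in 158 pairs, stands at B3LYP-D3(BJ)/def2-TZVP in 149, is turned round in none and is too close to call in 9; this pair is among those counted.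

As for a further pair of this class, the estimate of the gap at B3LYP-D3(BJ)/def2-TZVP is the gap at B3LYP-D3(BJ)/def2-SVP, to within 0.4 kcal/mol in eight cases of ten; against a gap's 0.1 kcal/mol, a barrier's own median move is 1.3 kcal/mol: twice as much or more; the 0.4 kcal/mol comes from the spread of the gaps' moves and says nothing of the error of either level.

Worked on this pair: a move of 0.1 kcal/mol, within the allowance of 0.4 kcal/mol; the pair's order holds: the 4-(trifluoromethyl)phenyl member has the lower barrier at B3LYP-D3(BJ)/def2-SVP and at B3LYP-D3(BJ)/def2-TZVP.

How often such an estimate holds was counted on some computed cases of the class; for further cases it may hold less often.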